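`COC(=O)c1ccc([C@@H:9]2[CH:6]=[CH:7][CH2:1][S:4]2(=O)=O)cc1`

The bonds to keep your eye on are C9-S4 and C1-S4, and you can find both in the reaction as drawn: `COC(=O)c1ccc([C@@H:9]2[CH:6]=[CH:7][CH2:1][S:4]2(=O)=O)cc1>>COC(=O)c1ccc(/[CH:9]=[CH:6]\[CH:7]=[CH2:1])cc1.O=[S:4]=O`. As drawn, from left to right, this step is a cheletropic loss of sulfur dioxide from a 3-sulfolene to a diene.

What do you have on the left? You have a single molecule with a five-membered ring, built from S4, C9, C6, C7 and C1. S4 carries two oxo oxygens and sits between C9 and C1 in the ring, which makes it a cyclic sulfone. Which atoms carry what? C9 bears one hydrogen and a benzene ring, and that benzene ring has a methyl ester group in the para position. C9 is also the one stereocentre of the molecule. C6 and C7 each bear one hydrogen and share the double bond of the five-membered ring. C1 is a methylene carbon with two hydrogens. So the two carbons on sulfur differ: C9 carries the aryl group, and C1 carries hydrogens alone.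

What has to change? Two bonds break, C9-S4 and C1-S4, and both belong to S4. C9-C6 rises to a double bond, C7-C1 rises to a double bond, and C6-C7 drops to a single bond. No bond of the ester group or the benzene ring stands among those that change.

What do you get on the right? You get two molecules. One is sulfur dioxide, where S4 is bound to its two oxygens alone. The other is an open-chain diene that ends in a methylene group at C1 and in the aryl-bearing C9, which is no longer a stereocentre. As drawn, the aryl group and C7 stand cis across C9-C6.

B3LYP-D3(BJ)/def2-SVP, gas phase, for energies, geometries and harmonic frequencies alike; in this class one molecule passes through the saddle point, and both barriers count from the reactant at its lowest located minimum. Vibrations keep half a quantum each even at absolute zero: the zero-point energy; its change on the way to the saddle point goes into the barrier. The barrier goes from 19.0 kcal/mol in electronic energy to 17.1 kcal/mol with zero-point energy: by -1.9 kcal/mol. 488 reactions of the class are counted: their median correction is -2.0 kcal/mol, and four of five run from -2.2 kcal/mol to -1.7 kcal/mol. What to try on a further reaction of the class: take off 2.0 kcal/mol, allow a margin of 0.3 kcal/mol; at least four cases in five stayed inside that. What the median correction gives here, 17.0 kcal/mol, misses the computed 17.1 kcal/mol by 0.1 kcal/mol: inside the margin.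

How often such an estimate holds was counted on some computed cases of the class; for further cases it may hold less often.

B3LYP-D3(BJ)/def2-SVP puts this step's electronic barrier too low: on the same geometries ωB97M-V/def2-TZVP gives 34.4 kcal/mol.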